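`COC(=O)[C:8]1=[CH:1][C@H:2]2C[C@](C)(C=O)[C@@H:3]1[O:5][C:4]2=O`

C8 carries the methyl ester group and stands double-bonded to C1. C3 sits next to a quaternary carbon that bears a methyl group and an aldehyde group, and a methylene carbon links that same carbon to C2. The bridge O5-C4 joins C3 to C2, and C4 also carries a carbonyl oxygen.

The step to follow is `COC(=O)[C:8]1=[CH:1][C@H:2]2C[C@](C)(C=O)[C@@H:3]1[O:5][C:4]2=O>>COC(=O)[C:8]1=[CH:3][C@@](C)(C=O)C[CH:2]=[CH:1]1.O=[C:4]=[O:5]`. As drawn, from left to right, this step is a retro-Diels-Alder loss of carbon dioxide from the bicyclic adduct of a 2-pyrone and an alkene.

Which bonds change? Two bonds break, C2-C4 and C3-O5. C2-C1 rises to a double bond, C8-C3 rises to a double bond, and C1-C8 drops to a single bond. O5-C4 gains double-bond character in the carbon dioxide that leaves.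

How high should the barrier stand? One would expect the release of so stable a small molecule to come easily. The forecaster reasoned that the forming carbonyl at C4 should assist the cleavage of C3-O5. The ester group on C8 should stabilise the new diene. The forecaster argued that the rigid bridge would have to stretch two sigma bonds at once.

And the energy of the whole step? The forecaster reasoned that the two broken sigma bonds would be repaid by carbon dioxide and a conjugated diene ester. It expected the products to lie beneath the reactant in electronic energy.

Now the scale. Unless something else is named, an energy here is an electronic energy at ωB97M-V/def2-TZVP on geometries from B3LYP-D3(BJ)/def2-SVP in the gas phase, and a barrier is counted from the reactant at its lowest located minimum. The saddle point of this step has a barrier in electronic energy above the reactant at its lowest located minimum at ωB97M-V/def2-TZVP//B3LYP-D3(BJ)/def2-SVP in the gas phase that comes to 38.9 kcal/mol. The blind forecast of 32.0 kcal/mol for the barrier in electronic energy above the reactant at its lowest located minimum at ωB97M-V/def2-TZVP//B3LYP-D3(BJ)/def2-SVP in the gas phase lies 6.9 kcal/mol under the calculated value.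

Does the kind of energy move that figure? Zero-point energy is the vibrational energy that a molecule keeps even at absolute zero. Counting it gives a barrier in electronic energy with zero-point energy above the reactant at its lowest located minimum at ωB97M-V/def2-TZVP//B3LYP-D3(BJ)/def2-SVP in the gas phase that comes to 36.2 kcal/mol. Enthalpy comes next, with a barrier in enthalpy above the reactant at its lowest located minimum at ωB97M-V/def2-TZVP//B3LYP-D3(BJ)/def2-SVP in the gas phase that comes to 36.6 kcal/mol. Free energy brings a barrier in free energy (harmonic, 1 atm) above the reactant at its lowest located minimum at ωB97M-V/def2-TZVP//B3LYP-D3(BJ)/def2-SVP in the gas phase that comes to 35.9 kcal/mol. Treating the low modes differently gives a barrier in free energy (low modes after Grimme, 1 atm) above the reactant at its lowest located minimum at ωB97M-V/def2-TZVP//B3LYP-D3(BJ)/def2-SVP in the gas phase that comes to 35.8 kcal/mol. A change of standard state gives a barrier in free energy (harmonic, 1 M) above the reactant at its lowest located minimum at ωB97M-V/def2-TZVP//B3LYP-D3(BJ)/def2-SVP in the gas phase that comes to 35.9 kcal/mol. With both changes the step has a barrier in free energy (low modes after Grimme, 1 M) above the reactant at its lowest located minimum at ωB97M-V/def2-TZVP//B3LYP-D3(BJ)/def2-SVP in the gas phase that comes to 35.8 kcal/mol.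

What does the choice of functional do? With the saddle point and the minima on both sides kept as optimised at B3LYP-D3(BJ)/def2-SVP, the barrier in electronic energy above the reactant at its lowest located minimum in the gas phase comes to 32.5 kcal/mol at B3LYP-D3(BJ)/def2-SVP, 31.7 kcal/mol at B3LYP/6-31G(d), 39.3 kcal/mol at M06-2X/def2-TZVP, 36.8 kcal/mol at ωB97X-D/6-311+G(d,p) and 38.9 kcal/mol at ωB97M-V/def2-TZVP. Three of these can be set against the method of the geometries. For the first, in electronic energy in the gas phase, the change from B3LYP-D3(BJ)/def2-SVP to B3LYP/6-31G(d)//B3LYP-D3(BJ)/def2-SVP moves the barrier, counted from the reactant at its lowest located minimum, by 0.8 kcal/mol, which counts as about the same. For the second, in electronic energy in the gas phase, the change from B3LYP-D3(BJ)/def2-SVP to M06-2X/def2-TZVP//B3LYP-D3(BJ)/def2-SVP raises the barrier, counted from the reactant at its lowest located minimum, by 6.8 kcal/mol. For the third, in electronic energy in the gas phase, the change from B3LYP-D3(BJ)/def2-SVP to ωB97X-D/6-311+G(d,p)//B3LYP-D3(BJ)/def2-SVP raises the barrier, counted from the reactant at its lowest located minimum, by 4.3 kcal/mol.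

What does a continuum medium do? Two media remain. Here, going from the gas phase to a conductor-like polarizable continuum model of acetonitrile at B3LYP-D3(BJ)/def2-SVP, in electronic energy, moves the barrier, counted from the reactant at its lowest located minimum, by 1.0 kcal/mol, which counts as about the same, and going from the gas phase to the SMD (solvation model based on density) continuum model of acetonitrile at B3LYP-D3(BJ)/def2-SVP, in electronic energy, moves the barrier, counted from the reactant at its lowest located minimum, by 0.9 kcal/mol, which counts as about the same. Then, going from the gas phase to a conductor-like polarizable continuum model of toluene at B3LYP-D3(BJ)/def2-SVP, in electronic energy, moves the barrier, counted from the reactant at its lowest located minimum, by 0.5 kcal/mol, which counts as about the same, and going from the gas phase to the SMD (solvation model based on density) continuum model of toluene at B3LYP-D3(BJ)/def2-SVP, in electronic energy, moves the barrier, counted from the reactant at its lowest located minimum, by 0.4 kcal/mol, which counts as about the same.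

Where does the step lead? The path ends with a -5.5 kcal/mol reaction energy in electronic energy between the minima at the two ends of the path at ωB97M-V/def2-TZVP//B3LYP-D3(BJ)/def2-SVP in the gas phase. The same path shows a -8.1 kcal/mol reaction energy in electronic energy between the minima at the two ends of the path at B3LYP-D3(BJ)/def2-SVP in the gas phase. The separated products show a -1.2 kcal/mol reaction energy in electronic energy between the separate, relaxed molecules of the two sides at ωB97M-V/def2-TZVP//B3LYP-D3(BJ)/def2-SVP in the gas phase. The blind forecast of -20.0 kcal/mol for the reaction energy in electronic energy between the separate, relaxed molecules of the two sides at ωB97M-V/def2-TZVP//B3LYP-D3(BJ)/def2-SVP in the gas phase lies 18.8 kcal/mol under the calculated value.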